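Look at `[H]/N=[C:9](/[O:3][CH:1]=C)[N:7](N)O>>N=[C:9]=[O:3].C=[CH:1][N:7](N)O` and ask which bonds have to be made and which have to be broken. N7-C1 is the new bond. C1-O3 breaks, and N7-C9 breaks as well. C9-O3 rises to a double bond. What does that do to the skeleton? On the left of the arrow, N7 is bonded to C9; on the right, it is bonded to C1. O3 stays on C9 and gives up C1. C9 keeps its other nitrogen, and that fragment comes away as `N=[C:9]=[O:3]`. C1 keeps its carbon neighbour and N7 keeps its own two neighbours, a nitrogen and an oxygen, which makes up `C=[CH:1][N:7](N)O`. One molecule goes in and two come out. At the saddle point, the reacting atoms N7, C1, O3 and C9 form a ring of four atoms.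

The saddle point and the minima on both sides were optimised at B3LYP-D3(BJ)/def2-SVP. The other levels, B3LYP/def2-SVP, M06-2X/def2-TZVP and ωB97M-V/def2-TZVP, are single points on those geometries. You have one step and several levels, and that leaves you with three questions. What does each of the other levels do to the barrier? How high is the barrier at each level? And what is the reaction energy at each one?

What follows is electronic energy at B3LYP-D3(BJ)/def2-SVP in the gas phase wherever nothing else is named, with each barrier counted from the minimum at the reactant end of the path.

Take the shifts ahead of the barriers themselves. What does the dispersion term do? At B3LYP-D3(BJ)/def2-SVP, in electronic energy, the D3(BJ) dispersion term lowers the barrier, counted from the minimum at the reactant end of the path, by 1.4 kcal/mol. Now take M06-2X/def2-TZVP: what happens to the barrier when you go there? Going from B3LYP-D3(BJ)/def2-SVP to M06-2X/def2-TZVP//B3LYP-D3(BJ)/def2-SVP, in electronic energy in the gas phase, moves the barrier, counted from the minimum at the reactant end of the path, by 0.8 kcal/mol, which counts as about the same. And when you go to ωB97M-V/def2-TZVP? Going from B3LYP-D3(BJ)/def2-SVP to ωB97M-V/def2-TZVP//B3LYP-D3(BJ)/def2-SVP, in electronic energy in the gas phase, lowers the barrier, counted from the minimum at the reactant end of the path, by 1.4 kcal/mol.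

Now for the barriers themselves. How much energy does it take to reach that ring of four atoms from the reactant? Keeping the structures of the saddle point and of the minima on both sides as B3LYP-D3(BJ)/def2-SVP gave them, the barrier in electronic energy above the minimum at the reactant end of the path in the gas phase is 52.0 kcal/mol at B3LYP-D3(BJ)/def2-SVP, 53.4 kcal/mol at B3LYP/def2-SVP, 52.8 kcal/mol at M06-2X/def2-TZVP and 50.6 kcal/mol at ωB97M-V/def2-TZVP.

That leaves the two ends of the path. What separates them? Start with a -15.3 kcal/mol reaction energy in electronic energy between the minima at the two ends of the path at B3LYP-D3(BJ)/def2-SVP in the gas phase. Next comes a -15.8 kcal/mol reaction energy in electronic energy between the minima at the two ends of the path at B3LYP/def2-SVP//B3LYP-D3(BJ)/def2-SVP in the gas phase. Then you have a -13.5 kcal/mol reaction energy in electronic energy between the minima at the two ends of the path at M06-2X/def2-TZVP//B3LYP-D3(BJ)/def2-SVP in the gas phase. Finally you meet a -14.5 kcal/mol reaction energy in electronic energy between the minima at the two ends of the path at ωB97M-V/def2-TZVP//B3LYP-D3(BJ)/def2-SVP in the gas phase.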